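Two carbon groups sit on the reacting atoms of `CC[C:1]1=[CH:7][CH2:2][C:3](=O)[O:5][C@@H:4]1c1ccccc1`: an ethyl group on C1 and a phenyl group on C4. C4 also carries one hydrogen and is the stereogenic centre of the molecule; its two remaining neighbours are C1 and the ring oxygen O5. C7 carries one hydrogen, and C2 is a methylene carbon standing next to C3. C3 is the carbonyl carbon of the ester group, bonded to O5 and to an oxygen outside the ring. The molecule is a cyclic ester whose ring holds six atoms, five carbons and one oxygen, and the phenyl group stands on that ring as a substituent. The whole change is written as `CC[C:1]1=[CH:7][CH2:2][C:3](=O)[O:5][C@@H:4]1c1ccccc1>>CC/[C:1]([CH:7]=[CH2:2])=[CH:4]/c1ccccc1.O=[C:3]=[O:5]`. One molecule becomes two, and the ring opens at two places: C2-C3 breaks and C4-O5 breaks. In the same step C2-C7 rises to a double bond, C1-C4 rises to a double bond, O5-C3 rises to a double bond, and C7-C1 drops to a single bond. C3 departs with its two oxygens as carbon dioxide, `O=[C:3]=[O:5]`. The four carbons C2, C7, C1 and C4 remain joined as an open chain, which is the diene `[CH2:2]=[CH:7]/[C:1](=[CH:4]\c1ccccc1)CC`. In it C2 is the methylene end and C7 keeps its one hydrogen. The ethyl group stays on C1, an inner carbon of the diene, and the phenyl group stays on C4, the other end of the diene, with its hydrogen beside it. The stereogenic centre at C4 is gone from the product, and the stereochemistry now lies in the double bond at C4, drawn with the phenyl and ethyl groups on opposite sides. A card of this reaction's class is counted over 55 reactions that we have computed ourselves, each with a path that joins its two ends; each is, as drawn, a retro-hetero-Diels-Alder loss of carbon dioxide from a 3,6-dihydro-2-pyranone to a diene; all of them are computed here along the path that forms the new stereogenic double bond in the (Z) form, and start from a 3,6-dihydro-2-pyranone with groups at position 6 and on the double bond; the card was counted without this reaction, of which the same holds. At ωB97M-V/def2-TZVP//B3LYP-D3(BJ)/def2-SVP in the gas phase, all energies are electronic; a barrier counts from the minimum at the reactant end of the path. The card's median barrier, 46.4 kcal/mol, serves as the estimate for this reaction; eight of ten of the card's barriers lie between 42.1 kcal/mol and 50.2 kcal/mol. As an estimate for a member left out, the median of the others has a mean absolute error of 2.9 kcal/mol; for 31% of the members it lies within two kcal/mol. For this reaction the calculation gives a barrier of 46.7 kcal/mol. Against the card's middle eight tenths this barrier lies inside the span. The estimate missed by 0.3 kcal/mol, too low; that is smaller than the card's mean error of 2.9 kcal/mol. At the saddle point, C2-C3 measures 1.72 Å to 1.79 Å in eight of ten of the card's reactions; the estimate, their median, is 1.76 Å, the calculated length 1.77 Å, 0.01 Å apart; C4-O5 measures 2.19 Å to 2.29 Å in eight of ten of the card's reactions; the estimate, their median, is 2.25 Å, the calculated length 2.28 Å, 0.03 Å apart. By how far its bonds have changed, this is a central transition state.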